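`[CH:9]#[N+:2][S-:5].CCS(=O)(=O)[C:4]#[N:6]>>CCS(=O)(=O)[c:4]1[s:5][n:2][cH:9][n:6]1`

`FC(F)[C:9]#[N+:2][S-:5].CCS(=O)(=O)[C:4]#[N:6]>>CCS(=O)(=O)[c:4]1[s:5][n:2][c:9](C(F)F)[n:6]1`

One class holds both reactions shown: taken from left to right as drawn, either one is a 1,3-dipolar cycloaddition of a nitrile sulfide to a cyano group.

The hydrogen member and the difluoromethyl member share one left-hand partner, a cyano compound in which C4 is triply bonded to N6 and carries an ethylsulfonyl group through sulfur. The second partner on the left-hand side of each is a nitrile sulfide, an open chain of C9, N2 and S5, with a triple bond between C9 and N2, a formal positive charge on N2 and a formal negative charge on S5. The right-hand side of each holds one molecule without formal charges, a five-membered ring of S5, N2, C9, N6 and C4 in that order. Two bonds are new there: C9-N6 forms and S5-C4 forms, and these close the ring. The triple bonds of the left-hand side are gone, and C9 and N2, like C4 and N6, stand as ring neighbours. The one group that is changed stands on C9: a hydrogen atom in the hydrogen member, a difluoromethyl group in the difluoromethyl member. On the left-hand side C9 is the carbon end of the nitrile sulfide, and on the right-hand side it is the ring carbon between N2 and N6. On either side the group sits directly on an atom whose bonds change.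

Right-hand side less left-hand side, taken between the separate, relaxed molecules of the two sides: that is either member's reaction energy; lower means more negative or less positive, and a lower member is named only where the two differ by more than 1.0 kcal/mol; the reaction energies compared are electronic ones, from the single level B3LYP-D3(BJ)/def2-SVP; structures are not part of the comparison: reactants and products are the gas-phase ones in both media. The reaction energies in the gas phase are -64.2 kcal/mol (the hydrogen member) and -66.5 kcal/mol (the difluoromethyl member), so that the difluoromethyl member lies 2.3 kcal/mol lower. For the reaction energy in a conductor-like polarizable continuum model of toluene the calculation returns -61.9 kcal/mol for the hydrogen member and -64.9 kcal/mol for the difluoromethyl member: a difference of 3.0 kcal/mol, and the difluoromethyl member lies lower. The difluoromethyl member's reaction energy less the hydrogen member's equals the energy of an exchange on paper, in which the difluoromethyl member's reaction runs forwards and the hydrogen member's backwards. As the medium changes, the hydrogen member's reaction energy shifts by +2.3 kcal/mol, the difluoromethyl member's by +1.6 kcal/mol; the difference was -2.3 kcal/mol and becomes -3.0 kcal/mol: a change of 0.7 kcal/mol. Within the class (40 counted pairs from 30 reactions), the median shift of a reaction energy is 2.3 kcal/mol in size, the median change of a difference 0.7 kcal/mol; eight in ten differences change by 1.6 kcal/mol or less; ranking is possible in the gas phase for 32 pairs: in the conductor-like model of toluene the ranking comes out the same in 30, opposite in none, too close to call in 2; this pair is part of that count. For one more pair from the class, the difference in the gas phase serves as the estimate in the conductor-like model of toluene, to within 1.6 kcal/mol eight times out of ten; in 30 of the 32 ranked pairs the lower member stays the same; one reaction energy alone shifts by 2.3 kcal/mol in the median, at least double the 0.7 kcal/mol of a difference; what is measured is the change of medium, not the error of the continuum model. For this pair the rule is off by 0.7 kcal/mol, a miss within the 1.6 kcal/mol that covers eight pairs in ten; the ranking is the same both times: the difluoromethyl member lies lower in the gas phase and in the conductor-like model of toluene.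

How often such an estimate holds was counted on some computed cases of the class; for further cases it may hold less often.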